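In `CO[C:5]([CH:2]=[CH2:4])=[CH2:1].O=C1C=CC(=O)[CH:9]=[C:8]1Cl>>CO[C:5]1=[CH:2][CH2:4][C@H:9]2C(=O)C=CC(=O)[C@@:8]2(Cl)[CH2:1]1` the left-hand side already says where to look. A methoxy group sits on C5, and C5 is bonded to the methylene end C1. The other end of the diene, C4, is a plain methylene joined to C2. In the second molecule a chlorine sits on C8, C8 is double-bonded to C9, which carries one hydrogen, and each of these two ring carbons has a carbonyl carbon beside it. Comparing the two sides, two bonds form, C4-C9 and C1-C8, and a new six-membered ring closes through C1, C5, C2, C4, C9 and C8. C4-C2 and C5-C1 drop to single bonds, C2-C5 rises to a double bond, and C9-C8 drops to a single bond. The step drawn here, read from left to right, is a Diels-Alder reaction. The transition state is endo, with the reacting atoms in a ring of six.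

How high is the barrier to this step? And which number earns that name, when one saddle point can be quoted in several kinds of energy and from more than one zero?

For a start, read every energy as electronic energy at ωB97M-V/def2-TZVP on geometries from B3LYP-D3(BJ)/def2-SVP in the gas phase unless the sentence names something else, and every barrier as measured from the separated molecules. On that footing the calculation gives a 14.8 kcal/mol barrier at ωB97M-V/def2-TZVP//B3LYP-D3(BJ)/def2-SVP in the gas phase, in electronic energy, above the separated molecules. The next rung of the ladder is a 16.4 kcal/mol barrier at ωB97M-V/def2-TZVP//B3LYP-D3(BJ)/def2-SVP in the gas phase, in electronic energy with zero-point energy, above the separated molecules. Then comes a 15.7 kcal/mol barrier at ωB97M-V/def2-TZVP//B3LYP-D3(BJ)/def2-SVP in the gas phase, in enthalpy, above the separated molecules.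

The next quantity is the one that sets the rate of a step: the reversible work, at fixed temperature and pressure, of bringing the reactants up to the saddle point. For this saddle point the computed value is a 30.4 kcal/mol barrier at ωB97M-V/def2-TZVP//B3LYP-D3(BJ)/def2-SVP in the gas phase, in free energy (harmonic, 1 atm), above the separated molecules. The treatment of the low modes is the next item, and it brings a 30.9 kcal/mol barrier at ωB97M-V/def2-TZVP//B3LYP-D3(BJ)/def2-SVP in the gas phase, in free energy (low modes after Grimme, 1 atm), above the separated molecules. A change of standard state yields a 28.6 kcal/mol barrier at ωB97M-V/def2-TZVP//B3LYP-D3(BJ)/def2-SVP in the gas phase, in free energy (harmonic, 1 M), above the separated molecules. The same change on the other treatment yields a 29.0 kcal/mol barrier at ωB97M-V/def2-TZVP//B3LYP-D3(BJ)/def2-SVP in the gas phase, in free energy (low modes after Grimme, 1 M), above the separated molecules.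

Every value so far starts from the separated molecules. The path itself begins at a complex of the two molecules, a minimum of its own. Counted from there, the saddle point stands at a 20.7 kcal/mol barrier at ωB97M-V/def2-TZVP//B3LYP-D3(BJ)/def2-SVP in the gas phase, in electronic energy, above the complex of the two partners. Its free-energy counterpart is a 24.2 kcal/mol barrier at ωB97M-V/def2-TZVP//B3LYP-D3(BJ)/def2-SVP in the gas phase, in free energy (harmonic, 1 atm), above the complex of the two partners.

How far apart do the two zeros lie? Counted from the complex of the two partners the barrier in electronic energy at B3LYP-D3(BJ)/def2-SVP in the gas phase is 8.7 kcal/mol higher than counted from the separated molecules. One caution: in a basis of this size each partner borrows the other's basis functions once the two are close, which lowers the complex and the transition state by a few kcal/mol against the separated molecules (basis-set superposition).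

Where does the step lead? The step shows a reaction energy of -32.5 kcal/mol at B3LYP-D3(BJ)/def2-SVP in the gas phase, in electronic energy, between the minima at the two ends of the path. It has a reaction energy of -36.3 kcal/mol at ωB97M-V/def2-TZVP//B3LYP-D3(BJ)/def2-SVP in the gas phase, in electronic energy, between the minima at the two ends of the path.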